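Let us start with the two partners as drawn on the board, the dipole `C[C:8]#[N+:2][S-:3]` and its partner `C[C:6](C)=[N:5]CC#N`. In the dipole, C8 carries a methyl group and is triply bonded to N2. N2 bears a formal positive charge, and S3, at the end of the chain, bears a formal negative charge. In the partner, C6 carries two methyl groups and is double-bonded to N5, and N5 carries a methylene group that in turn bears a cyano group. The chain C8, N2, S3 has two ends, C8 and S3, and the double bond has two ends, C6 and N5. Each end of the chain can take one end of the double bond, and that leaves us two ways of pairing them.

One pairing joins C8 to N5 and S3 to C6: `C[C:8]#[N+:2][S-:3].C[C:6](C)=[N:5]CC#N>>C[C:8]1=[N:2][S:3][C:6](C)(C)[N:5]1CC#N`. We call this the carbon to dipole sulfur path, in which C6 meets S3. Here C8-N5 and S3-C6 form, N5-C6 drops to a single bond, and C8-N2 is drawn double in the product.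

The other pairing joins C8 to C6 and S3 to N5: `C[C:8]#[N+:2][S-:3].C[C:6](C)=[N:5]CC#N>>C[C:8]1=[N:2][S:3][N:5](CC#N)[C:6]1(C)C`. The carbon to dipole carbon path: this way round is one of two ways in which these two partners could add; calculation alone does not settle which way such partners take in an experiment. Here C8-C6 and S3-N5 form, C6-N5 drops to a single bond, and C8-N2 is again drawn double in the product.

Each product holds a five-membered ring. In one ring, sulfur is bonded to the carbon with the two methyl groups; in the other, sulfur is bonded to the nitrogen with the cyano-bearing methylene group.

That gives us our questions. How long are the forming bonds at each transition state, and how far have they come? How high is each barrier, and which pairing has the lower one? One word on our yardstick for progress: bond orders are Wiberg bond orders in the IAO basis, at B3LYP-D3(BJ)/def2-SVP.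

We take the sulfur pairing and go to its saddle point, where the optimised structure has 2.05 Å for C8-N5 and 2.79 Å for S3-C6 at the transition state of the carbon to dipole sulfur path. On average the two forming bonds stand at 26% of their change in bond order.

Now we give the other pairing the same look. Its optimised structure has 2.10 Å for C8-C6 and 2.52 Å for S3-N5 at the transition state of the carbon to dipole carbon path. On average the two forming bonds stand at 36% of their change in bond order.

What do the two saddle points share? The transition state is early in both paths. For the balance between the two forming bonds, the synchronicity at the transition state of the carbon to dipole sulfur path, 0.89, and that at the transition state of the carbon to dipole carbon path, 0.89, are about the same.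

Now we turn to the climb from the starting pair. The level is ωB97M-V/def2-TZVP//B3LYP-D3(BJ)/def2-SVP in the gas phase and the energies are given in electronic energy, unless something else is named; a barrier is counted from the separated molecules. How high does each path go? In the calculation, from the carbon to dipole sulfur path to the carbon to dipole carbon path the barrier in electronic energy above the separated molecules at ωB97M-V/def2-TZVP//B3LYP-D3(BJ)/def2-SVP in the gas phase goes up by 11.9 kcal/mol, from 6.5 kcal/mol to 18.4 kcal/mol. Of these two, the carbon to dipole sulfur path is favoured over the carbon to dipole carbon path, of the paths computed. A second pair of barriers belongs on the board too: the barrier in electronic energy above the separated molecules at B3LYP-D3(BJ)/def2-SVP in the gas phase on the carbon to dipole carbon path, 12.0 kcal/mol, is higher than that on the carbon to dipole sulfur path, 0.8 kcal/mol.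

What happens to the energy once each ring has closed? The reaction energy in electronic energy between the separate, relaxed molecules of the two sides at ωB97M-V/def2-TZVP//B3LYP-D3(BJ)/def2-SVP in the gas phase on the carbon to dipole sulfur path, -44.8 kcal/mol, is lower than that on the carbon to dipole carbon path, -34.1 kcal/mol.

Let us go back to the two saddle points and write them next to each other. Side by side, the mean share of their change in bond order that the two forming bonds have made at the transition state of the carbon to dipole carbon path, 36%, is larger than that at the transition state of the carbon to dipole sulfur path, 26%. Does the mean share of bond change at the transition state go along with the barrier here?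

In this pair the lower barrier in electronic energy above the separated molecules at ωB97M-V/def2-TZVP//B3LYP-D3(BJ)/def2-SVP in the gas phase goes with the smaller mean share of their change in bond order that the two forming bonds have made at the transition state.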